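`CC(C)C[C:6]([CH2:5][B:8](C)C)=[O:3]`

Look at what sits where. Boron B8 carries two methyl groups and hangs on C5, a methylene group next to the carbonyl carbon C6, and C6 also bears an isobutyl group: `CC(C)C[C:6]([CH2:5][B:8](C)C)=[O:3]>>CC(C)C[C:6](=[CH2:5])[O:3][B:8](C)C`.

As drawn, from left to right, this step is a 1,3-shift of boron from carbon to oxygen in an alpha-boryl ketone.

Reading across the arrow, B8-O3 forms and B8-C5 breaks. C5-C6 rises to a double bond and C6-O3 drops to a single bond. The isobutyl group and the two methyl groups on boron stay where they are as drawn.

What should a chemist make of that before any calculation? The forecaster reasoned that the empty p orbital on boron could take up the oxygen lone pair as the boron-carbon bond stretched. It reasoned that the two methyl groups left boron a good acceptor. It expected that to hold the barrier down. The forecaster also expected the rearrangement to release energy because a boron-oxygen bond would be much stronger than a boron-carbon bond. It thought that gain would outweigh trading the carbonyl pi bond for a carbon-carbon pi bond.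

Now for the numbers. Energies are given in electronic energy at ωB97M-V/def2-TZVP//B3LYP-D3(BJ)/def2-SVP in the gas phase, unless something else is named, and a barrier is counted from the reactant at its lowest located minimum.

The calculation puts this step at a barrier in electronic energy above the reactant at its lowest located minimum at ωB97M-V/def2-TZVP//B3LYP-D3(BJ)/def2-SVP in the gas phase that comes to 9.1 kcal/mol. The blind forecast of 14.0 kcal/mol for the barrier in electronic energy above the reactant at its lowest located minimum at ωB97M-V/def2-TZVP//B3LYP-D3(BJ)/def2-SVP in the gas phase was 4.9 kcal/mol too high.

That figure changes with the kind of energy quoted. With zero-point energy included, the step has a barrier in electronic energy with zero-point energy above the reactant at its lowest located minimum at ωB97M-V/def2-TZVP//B3LYP-D3(BJ)/def2-SVP in the gas phase that comes to 8.6 kcal/mol. Enthalpy brings a barrier in enthalpy above the reactant at its lowest located minimum at ωB97M-V/def2-TZVP//B3LYP-D3(BJ)/def2-SVP in the gas phase that comes to 8.0 kcal/mol. Free energy gives a barrier in free energy (harmonic, 1 atm) above the reactant at its lowest located minimum at ωB97M-V/def2-TZVP//B3LYP-D3(BJ)/def2-SVP in the gas phase that comes to 10.0 kcal/mol.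

The treatment of low modes after Grimme gives each vibration an entropy between that of a harmonic oscillator and that of a free rotor, closer to the rotor the softer the vibration, and it leaves zero-point energy and enthalpy harmonic. Treated that way, the step shows a barrier in free energy (low modes after Grimme, 1 atm) above the reactant at its lowest located minimum at ωB97M-V/def2-TZVP//B3LYP-D3(BJ)/def2-SVP in the gas phase that comes to 9.5 kcal/mol. A change of standard state gives a barrier in free energy (harmonic, 1 M) above the reactant at its lowest located minimum at ωB97M-V/def2-TZVP//B3LYP-D3(BJ)/def2-SVP in the gas phase that comes to 10.0 kcal/mol. The same change with the Grimme treatment gives a barrier in free energy (low modes after Grimme, 1 M) above the reactant at its lowest located minimum at ωB97M-V/def2-TZVP//B3LYP-D3(BJ)/def2-SVP in the gas phase that comes to 9.5 kcal/mol.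

Next comes the choice of method. With the saddle point and the minima on both sides kept as optimised at B3LYP-D3(BJ)/def2-SVP, the barrier in electronic energy above the reactant at its lowest located minimum in the gas phase comes to 10.9 kcal/mol at B3LYP-D3(BJ)/def2-SVP, 12.2 kcal/mol at B3LYP-D3(BJ)/def2-TZVP, 8.2 kcal/mol at PBE0-D3(BJ)/def2-SVP, 11.7 kcal/mol at ωB97X-D/def2-TZVP and 9.1 kcal/mol at ωB97M-V/def2-TZVP. Set against the method that built the geometries, in electronic energy in the gas phase, the change from B3LYP-D3(BJ)/def2-SVP to B3LYP-D3(BJ)/def2-TZVP//B3LYP-D3(BJ)/def2-SVP raises the barrier, counted from the reactant at its lowest located minimum, by 1.3 kcal/mol. In the second swap, in electronic energy in the gas phase, the change from B3LYP-D3(BJ)/def2-SVP to PBE0-D3(BJ)/def2-SVP//B3LYP-D3(BJ)/def2-SVP lowers the barrier, counted from the reactant at its lowest located minimum, by 2.7 kcal/mol. In the third swap, in electronic energy in the gas phase, the change from B3LYP-D3(BJ)/def2-SVP to ωB97X-D/def2-TZVP//B3LYP-D3(BJ)/def2-SVP moves the barrier, counted from the reactant at its lowest located minimum, by 0.8 kcal/mol, which counts as about the same.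

Solvent comes last, starting with acetonitrile, where going from the gas phase to a conductor-like polarizable continuum model of acetonitrile at B3LYP-D3(BJ)/def2-SVP, in electronic energy, moves the barrier, counted from the reactant at its lowest located minimum, by 0.7 kcal/mol, which counts as about the same. For the second acetonitrile model, going from the gas phase to the SMD (solvation model based on density) continuum model of acetonitrile at B3LYP-D3(BJ)/def2-SVP, in electronic energy, moves the barrier, counted from the reactant at its lowest located minimum, by 0.2 kcal/mol, which counts as about the same. Toluene comes next, where going from the gas phase to a conductor-like polarizable continuum model of toluene at B3LYP-D3(BJ)/def2-SVP, in electronic energy, moves the barrier, counted from the reactant at its lowest located minimum, by 0.3 kcal/mol, which counts as about the same. For the second toluene model, going from the gas phase to the SMD (solvation model based on density) continuum model of toluene at B3LYP-D3(BJ)/def2-SVP, in electronic energy, moves the barrier, counted from the reactant at its lowest located minimum, by 0.1 kcal/mol, which counts as about the same.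

So where does the step lead? The path ends with a -17.3 kcal/mol reaction energy in electronic energy between the minima at the two ends of the path at ωB97M-V/def2-TZVP//B3LYP-D3(BJ)/def2-SVP in the gas phase. The starting method gives a -18.2 kcal/mol reaction energy in electronic energy between the minima at the two ends of the path at B3LYP-D3(BJ)/def2-SVP in the gas phase. The step also has a -16.7 kcal/mol reaction energy in electronic energy between the separate, relaxed molecules of the two sides at ωB97M-V/def2-TZVP//B3LYP-D3(BJ)/def2-SVP in the gas phase. The blind forecast of -22.0 kcal/mol for the reaction energy in electronic energy between the separate, relaxed molecules of the two sides at ωB97M-V/def2-TZVP//B3LYP-D3(BJ)/def2-SVP in the gas phase was 5.3 kcal/mol too low.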